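`c1cc([C@@H:9]([O:7][CH:1]=[CH2:4])[CH:3]=[CH2:6])ccn1>>c1cc(/[CH:9]=[CH:3]\[CH2:6][CH2:4][CH:1]=[O:7])ccn1`

`Clc1ccccc1[C@@H:9]([O:7][CH:1]=[CH2:4])[CH:3]=[CH2:6]>>Clc1ccccc1/[CH:9]=[CH:3]\[CH2:6][CH2:4][CH:1]=[O:7]`

As drawn, from left to right, either reaction is a Claisen-type [3,3]-sigmatropic rearrangement of an allyl vinyl or allyl aryl ether, sulfide or amine.

Single change between the two structures: the group on C9. The 4-pyridyl member has a pyridine ring there, bonded through the ring carbon opposite the nitrogen; the 2-chlorophenyl member has a benzene ring, bonded through one ring carbon, with chlorine on the ring carbon right next to it. The rest of the two reactants is drawn alike. On one side of O7 is a vinyl unit: C1 carries O7 and is double-bonded to the methylene end C4. On the other side sits C9, which holds a hydrogen, the ring and a second vinyl unit, with C3 on C9 and double-bonded to the methylene end C6. The bond changes are the same in both members: C4-C6 forms and O7-C9 breaks. Also, C1-O7 rises to a double bond, C9-C3 rises to a double bond, C4-C1 drops to a single bond and C3-C6 drops to a single bond. The changed group therefore stands directly on an atom that gives up a bond. Each product is an aldehyde, with C1 as the carbonyl carbon and O7 as its oxygen, then the methylene carbons C4 and C6, then the C9-C3 double bond, drawn cis, with the ring on C9.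

The numbers compared are electronic energies in the gas phase; which barrier is the lower is said only for gaps over 1.0 kcal/mol; each structure is the one optimised at B3LYP-D3(BJ)/def2-SVP, whatever the level of its energy; for either member a barrier is the height above the reactant at its lowest located minimum. At B3LYP/def2-SVP the calculation gives 28.3 kcal/mol for the 4-pyridyl member and 31.5 kcal/mol for the 2-chlorophenyl member, a gap of 3.2 kcal/mol with the 4-pyridyl member as the lower. The 4-pyridyl member's barrier stands at 25.8 kcal/mol and the 2-chlorophenyl member's at 29.6 kcal/mol at B3LYP-D3(BJ)/def2-SVP; the 4-pyridyl member's is the lower by 3.8 kcal/mol. From B3LYP/def2-SVP to B3LYP-D3(BJ)/def2-SVP the 4-pyridyl member's barrier moves by -2.5 kcal/mol and the 2-chlorophenyl member's by -1.9 kcal/mol; taken as the 2-chlorophenyl member's barrier less the 4-pyridyl member's, the gap is +3.2 kcal/mol at B3LYP/def2-SVP and +3.8 kcal/mol at B3LYP-D3(BJ)/def2-SVP, a move of 0.6 kcal/mol. Among 1,500 counted pairs that 1,538 reactions of the class form, the sizes of the moves have these medians: 3.3 kcal/mol for a barrier, 0.5 kcal/mol for a gap; for eight of ten gaps the move is 1.0 kcal/mol or less; 877 of the pairs have a gap that is called at B3LYP/def2-SVP: at B3LYP-D3(BJ)/def2-SVP the order is kept in 732 of these, turned round in none and too close to call in 145; this pair is one of those counted. If a further pair of this class is in question, the gap at B3LYP/def2-SVP stands for the gap at B3LYP-D3(BJ)/def2-SVP, give or take 1.0 kcal/mol in eight cases of ten; against a gap's 0.5 kcal/mol, a barrier's own median move is 3.3 kcal/mol: twice as much or more; the 1.0 kcal/mol comes from the spread of the gaps' moves and says nothing of the error of either level. The gap of this pair moves by 0.6 kcal/mol, which lies within the 1.0 kcal/mol that covers eight cases of ten; the pair's order holds: the 4-pyridyl member has the lower barrier at B3LYP/def2-SVP and at B3LYP-D3(BJ)/def2-SVP.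

How often such an estimate holds was counted on some computed cases of the class; for further cases it may hold less often.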